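`[CH3:4][OH:7].CCC[CH:8]=[O:2]`

I read the groups off the drawing. C8 of `CCC[CH:8]=[O:2]` carries a propyl group. C8 of `COC(OC)[CH:8]=[O:2]` carries a dimethoxymethyl group. That is the one change, and it sits on an atom that gains a bond. The partner in both members is methanol, `[CH3:4][OH:7]`. The whole propyl reaction reads `[CH3:4][OH:7].CCC[CH:8]=[O:2]>>[CH2:4]=[O:7].CCC[CH2:8][OH:2]`.

Now I follow the hydrogens. H4 moves from C4 to C8: H4-C4 breaks and H4-C8 forms. H7 moves from O7 to O2: O7-H7 breaks and H7-O2 forms. Methanol ends as `C=O`, and the aldehyde ends as an alcohol.

What should the new group do? The forecaster reasoned that C8 would be the sensitive site. The forecaster reasoned that the two acetal oxygens would pull electron density from C8 and leave it a better hydride acceptor. It expected a propyl chain to donate weakly and leave C8 a poorer acceptor. The forecaster thought an acetal oxygen might also offer a weak contact near H7. It expected the dimethoxymethyl member to have the lower barrier, and it guessed how wide the gap would be.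

Energies are given in electronic energy at ωB97M-V/def2-TZVP//B3LYP-D3(BJ)/def2-SVP in the gas phase and a barrier is counted from the separated molecules, unless something else is named. On the order of the pair, the blind forecast that the dimethoxymethyl member would have the lower barrier holds: the barrier in electronic energy above the separated molecules at ωB97M-V/def2-TZVP//B3LYP-D3(BJ)/def2-SVP in the gas phase for the dimethoxymethyl member, 27.5 kcal/mol, is lower than that for the propyl member, 31.4 kcal/mol. The blind forecast of 2.5 kcal/mol for the gap by which the dimethoxymethyl member would lie below the other, both barriers taken in electronic energy above the separated molecules at ωB97M-V/def2-TZVP//B3LYP-D3(BJ)/def2-SVP in the gas phase, came out 1.4 kcal/mol too small, which counts as a hit. In the calculation, the barrier in electronic energy above the separated molecules at ωB97M-V/def2-TZVP//B3LYP-D3(BJ)/def2-SVP in the gas phase of the propyl member lies 3.9 kcal/mol above that of the dimethoxymethyl member.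

I turn to the two transition states, one member at a time. The bond orders are of Wiberg's kind, in the IAO basis and the charges are IAO charges, at B3LYP-D3(BJ)/def2-SVP. My first question is the bond that reaches the carbon carrying the group, H4-C8, and then the other three. H4-C8, H7-O2, H4-C4 and O7-H7 are about equally far along at the transition state of the propyl member. H4-C8, H7-O2, H4-C4 and O7-H7 are about equally far along at the transition state of the dimethoxymethyl member. Where on the path does the saddle point sit? The transition state is central in both members. I compare the two members atom by atom. Across the pair, the two members are about the same in the share of its change in bond order that H4-C8 has made, the share of its change in bond order that H7-O2 has made, the share of its change in bond order that H4-C4 has made, the share of its change in bond order that O7-H7 has made, the charge on H4, the charge on C4, the charge on O7, the charge on H7 and the charge on O2, all at the transition state.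

I commit to C8 as the atom to inspect next. At that atom, the charge on C8 at the transition state of the propyl member, 0.15 e, is more positive than that at the transition state of the dimethoxymethyl member, 0.12 e.

Where does each step end? The reaction energy in electronic energy between the separate, relaxed molecules of the two sides at ωB97M-V/def2-TZVP//B3LYP-D3(BJ)/def2-SVP in the gas phase for the propyl member, 6.2 kcal/mol, is higher than that for the dimethoxymethyl member, 0.0 kcal/mol.

I take one more look at the two barriers. The barrier in electronic energy above the separated molecules at B3LYP-D3(BJ)/def2-SVP in the gas phase for the propyl member, 23.1 kcal/mol, is higher than that for the dimethoxymethyl member, 18.0 kcal/mol.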